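When this anion reaches its transition state, which of the bonds that must change has come furthest? The step as drawn is `CC(C)[C:1](C)(C)[C:7](=[O:4])[N-:2][Cl:5]>>CC(C)[C:1](C)(C)[N:2]=[C:7]=[O:4].[Cl-:5]`. As drawn, from left to right, this step is a Hofmann rearrangement of an N-haloamide anion to an isocyanate and a halide ion.

The structures fix the bookkeeping. C1 is a quaternary carbon: it carries two methyl groups and an isopropyl group, and its fourth bond goes to the carbonyl carbon C7. C7 also holds O4 and N2, while N2 holds Cl5 and the formal negative charge. On the product side C1 stands on N2, and chlorine has left as a free ion. One bond forms, C1-N2, and two bonds break, C1-C7 and N2-Cl5. C7-N2 rises to a double bond. Three questions remain open. Does anything intervene between the shift of C1 and the loss of chlorine? How far has each bond travelled at the saddle point? What does the climb to that point cost?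

On the shape of the event, the path runs in one stage. The optimised transition state has C1-N2 at 2.23 Å and C1-C7 at 1.79 Å and N2-Cl5 at 2.39 Å at the transition state. For comparison, the two breaking bonds begin with C1-C7 measuring 1.57 Å at the reactant end of the path and N2-Cl5 measuring 1.82 Å.

To gauge progress, a common scale is needed: bond orders are Wiberg bond orders in the IAO basis and charges are IAO charges, at B3LYP-D3(BJ)/ma-def2-SVP (with p functions on hydrogen). N2-Cl5 has covered 62% of the way to its product bond order at the transition state; C1-C7 has covered 40% of the way to its product bond order; C1-N2 has covered 20% of the way to its product bond order. This settles the opening question: at the transition state, C1-C7 is less advanced than N2-Cl5, and at the transition state, C1-C7 is further along than C1-N2. In the bonds that remain in the isocyanate group, the saddle point shows a bond order of 1.77 for C7-N2 at the transition state and a bond order of 1.56 for C7-O4.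

What of the sequence along the path? Along the path N2-Cl5 changes before C1-N2, and along the path C1-C7 changes before C1-N2. The three forming and breaking bonds have made 41% of their change in bond order on average at the transition state, and this is a central transition state. The calculation assigns the step a synchronicity of 0.74 at the transition state.

How much negative charge has reached the departing chlorine by then? Cl5 goes from -0.16 e on Cl5 at the reactant end of the path to -0.69 e on Cl5 at the transition state. The atom it is leaving, N2, carries -0.53 e on N2 at the reactant end of the path and then -0.35 e on N2 at the transition state.

The remaining matter is energy. The setting, unless another is named: free energy (harmonic, 1 atm), B3LYP-D3(BJ)/def2-TZVP//B3LYP-D3(BJ)/ma-def2-SVP (with p functions on hydrogen), a conductor-like polarizable continuum model of water, with a barrier measured from the reactant at its lowest located minimum; the geometries were optimised in that medium too. The climb to the saddle point is a barrier that comes to 11.6 kcal/mol in free energy (harmonic, 1 atm) above the reactant at its lowest located minimum at B3LYP-D3(BJ)/def2-TZVP//B3LYP-D3(BJ)/ma-def2-SVP (with p functions on hydrogen) in a conductor-like polarizable continuum model of water. Where, then, does the step end? The calculation closes it with a -52.8 kcal/mol reaction energy in free energy (harmonic, 1 atm) between the separate, relaxed molecules of the two sides at B3LYP-D3(BJ)/def2-TZVP//B3LYP-D3(BJ)/ma-def2-SVP (with p functions on hydrogen) in a conductor-like polarizable continuum model of water.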